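On the board we have `C[Si](C)(C)O[C:9]([CH:1]=[CH2:5])=[CH2:4].FC[CH:2]=[O:3]>>C[Si](C)(C)O[C:9]1=[CH:1][CH2:5][O:3][C@H:2](CF)[CH2:4]1`, and the bonds to make are C4-C2 and C5-O3. Nothing comes apart outright. C2-O3 drops to a single bond, C4-C9 drops to a single bond, C1-C5 drops to a single bond, and C9-C1 rises to a double bond. C9 keeps the trimethylsilyloxy group, C2 keeps the fluoromethyl group, and a six-membered ring closes through C9, C1, C5, O3, C2 and C4.

The step drawn here, read from left to right, is a hetero-Diels-Alder reaction of a diene with a heterodienophile.

Between the two ends we want the height of the saddle point. Which height do we mean? In which kind of energy do we count it, at which level, and in which medium? How far does the number move when we change one of these at a time?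

We need a convention to begin with: unless something else is named, an energy here is an electronic energy at ωB97M-V/def2-TZVP on geometries from B3LYP-D3(BJ)/def2-SVP in the gas phase and a barrier is counted from the separated molecules. On that footing, the calculation finds a barrier of 17.8 kcal/mol at ωB97M-V/def2-TZVP//B3LYP-D3(BJ)/def2-SVP in the gas phase, in electronic energy, above the separated molecules.

Let us now walk through the kinds of energy, keeping everything else in place. With zero-point energy included, we have a barrier of 20.6 kcal/mol at ωB97M-V/def2-TZVP//B3LYP-D3(BJ)/def2-SVP in the gas phase, in electronic energy with zero-point energy, above the separated molecules. The enthalpy of activation is the difference in enthalpy between the saddle point and the separated reactants, which puts vibrational and thermal terms on top of the electronic energy. For enthalpy, we write down a barrier of 19.3 kcal/mol at ωB97M-V/def2-TZVP//B3LYP-D3(BJ)/def2-SVP in the gas phase, in enthalpy, above the separated molecules. Free energy comes next, and the harmonic treatment brings a barrier of 35.5 kcal/mol at ωB97M-V/def2-TZVP//B3LYP-D3(BJ)/def2-SVP in the gas phase, in free energy (harmonic, 1 atm), above the separated molecules. Now we turn to the treatment of the low modes, where the calculation has a barrier of 35.2 kcal/mol at ωB97M-V/def2-TZVP//B3LYP-D3(BJ)/def2-SVP in the gas phase, in free energy (low modes after Grimme, 1 atm), above the separated molecules. The standard state is the remaining choice on our list. With the low modes handled as before, we arrive at a barrier of 33.3 kcal/mol at ωB97M-V/def2-TZVP//B3LYP-D3(BJ)/def2-SVP in the gas phase, in free energy (low modes after Grimme, 1 M), above the separated molecules. The harmonic treatment in that same standard state stands beside it as a barrier of 33.6 kcal/mol at ωB97M-V/def2-TZVP//B3LYP-D3(BJ)/def2-SVP in the gas phase, in free energy (harmonic, 1 M), above the separated molecules.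

Now we hold the geometries fixed and change the level. On the geometries optimised at B3LYP-D3(BJ)/def2-SVP, the saddle point's and those of the minima on both sides, the barrier in electronic energy above the separated molecules in the gas phase comes to 9.7 kcal/mol at B3LYP-D3(BJ)/def2-SVP, 12.8 kcal/mol at M06-2X/6-31G(d), 8.1 kcal/mol at PBE0-D3(BJ)/def2-SVP, 13.2 kcal/mol at ωB97X-D/def2-SVP and 17.8 kcal/mol at ωB97M-V/def2-TZVP. Let us take these one by one against the level of the geometries. In electronic energy in the gas phase, the change from B3LYP-D3(BJ)/def2-SVP to M06-2X/6-31G(d)//B3LYP-D3(BJ)/def2-SVP raises the barrier, counted from the separated molecules, by 3.1 kcal/mol. In electronic energy in the gas phase, the change from B3LYP-D3(BJ)/def2-SVP to PBE0-D3(BJ)/def2-SVP//B3LYP-D3(BJ)/def2-SVP lowers the barrier, counted from the separated molecules, by 1.6 kcal/mol. In electronic energy in the gas phase, the change from B3LYP-D3(BJ)/def2-SVP to ωB97X-D/def2-SVP//B3LYP-D3(BJ)/def2-SVP raises the barrier, counted from the separated molecules, by 3.5 kcal/mol.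

The continuum media close our list, with acetonitrile on the board ahead of toluene. At B3LYP-D3(BJ)/def2-SVP, in electronic energy, a conductor-like polarizable continuum model of acetonitrile in place of the gas phase moves the barrier, counted from the separated molecules, by 0.9 kcal/mol: the two values count as about the same. At B3LYP-D3(BJ)/def2-SVP, in electronic energy, the SMD (solvation model based on density) continuum model of acetonitrile in place of the gas phase moves the barrier, counted from the separated molecules, by 0.9 kcal/mol: the two values count as about the same. At B3LYP-D3(BJ)/def2-SVP, in electronic energy, a conductor-like polarizable continuum model of toluene in place of the gas phase moves the barrier, counted from the separated molecules, by 0.5 kcal/mol: the two values count as about the same. At B3LYP-D3(BJ)/def2-SVP, in electronic energy, the SMD (solvation model based on density) continuum model of toluene in place of the gas phase moves the barrier, counted from the separated molecules, by 0.3 kcal/mol: the two values count as about the same.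

Where does the step lead? The geometry's level gives a -22.5 kcal/mol reaction energy at B3LYP-D3(BJ)/def2-SVP in the gas phase, in electronic energy, between the minima at the two ends of the path. The path ends with a -24.2 kcal/mol reaction energy at ωB97M-V/def2-TZVP//B3LYP-D3(BJ)/def2-SVP in the gas phase, in electronic energy, between the minima at the two ends of the path.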